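Begin with what both reactions share: the same aldehyde, `O=CC(F)F`, adds across a diene. Here is the cyclopropyl member as drawn: `C1CC1[C:3]([CH:6]=[CH2:9])=[CH2:8].FC(F)[CH:4]=[O:1]>>FC(F)[C@@H:4]1[CH2:8][C:3](C2CC2)=[CH:6][CH2:9][O:1]1`. The bromo member has this diene: `Br[C:3]([CH:6]=[CH2:9])=[CH2:8]`. You can number the atoms alike in both. In each reaction, C8-C4 and C9-O1 are the two bonds that form, and they close a six-membered ring that contains O1. Among the bonds already there, C4-O1, C8-C3 and C6-C9 each drop to a single bond, and C3-C6 rises to a double bond.

So what differs? One group, on C3: a cyclopropyl group in one member, a bromine atom in the other. Where does it sit? C3 is bonded to C8, which gains a bond to C4, and to C6, which gains none. The change therefore stands next to a reacting atom, at one end of the diene. That leaves you with open questions. What happens to the barrier? And what happens at the transition state, to C8-C4 beside the group and to C9-O1 at the other end of the diene?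

Take the energy now. Energies are given in electronic energy at ωB97M-V/def2-TZVP//B3LYP-D3(BJ)/def2-SVP in the gas phase and a barrier is counted from the separated molecules, unless something else is named. For this swap of one group, from the bromo member to the cyclopropyl member the barrier in electronic energy above the separated molecules at ωB97M-V/def2-TZVP//B3LYP-D3(BJ)/def2-SVP in the gas phase goes down by 3.1 kcal/mol, from 19.0 kcal/mol to 15.9 kcal/mol.

Now look at the transition states. Each one is endo, with the reacting atoms in a ring of six. Begin with C8-C4, the bond on the carbon beside C3. How long is it? C8-C4 at the transition state of the bromo member, 2.02 Å, is longer than that bond at the transition state of the cyclopropyl member, 1.96 Å. Then comes C9-O1: C9-O1 at the transition state of the bromo member, 2.11 Å, is shorter than that bond at the transition state of the cyclopropyl member, 2.20 Å.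

You can also follow the bond orders. Bond orders are Wiberg bond orders in the IAO basis, at B3LYP-D3(BJ)/def2-SVP. Which bond has come further in each member? At the transition state of the bromo member, C9-O1 is less advanced than C8-C4, and at the transition state of the cyclopropyl member, C8-C4 is further along than C9-O1. How much of their change have the two forming bonds made on average? The mean share of their change in bond order that the two forming bonds have made at the transition state of the bromo member, 39%, and that at the transition state of the cyclopropyl member, 38%, are about the same. How evenly do they change? The synchronicity at the transition state of the cyclopropyl member, 0.71, is smaller than that at the transition state of the bromo member, 0.79. Where on the path does the saddle point stand? The transition state is early in both members. And where does the step end? The reaction energy in electronic energy between the separate, relaxed molecules of the two sides at ωB97M-V/def2-TZVP//B3LYP-D3(BJ)/def2-SVP in the gas phase for the bromo member, -34.7 kcal/mol, and that for the cyclopropyl member, -34.9 kcal/mol, are about the same.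

Does the barrier go along with the C8-C4 distance at the transition state?

In this pair the lower barrier in electronic energy above the separated molecules at ωB97M-V/def2-TZVP//B3LYP-D3(BJ)/def2-SVP in the gas phase goes with the shorter C8-C4 distance at the transition state.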